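Let me write the step down before anything else: `C[C@@H]1[C@@H]([Si](C)(C)C)[C@@H:4]2[CH:3]=[N:9][C@H:1]1[N:5]=[N:2]2>>C[C@@H]1[C@@H]([Si](C)(C)C)[CH:4]=[CH:3][N:9]=[CH:1]1.[N:2]#[N:5]`.

The forecaster thought of one thing on seeing these structures: a very stable small molecule should leave. As drawn, from left to right, this step is a retro-Diels-Alder loss of dinitrogen from the bicyclic adduct of an azine and an alkene.

Now I read the drawing for myself. C4 and C1 are the bridgeheads. Three bridges of two atoms join them. One bridge is N2 and N5, joined by a double bond. Another is C3 and N9, also joined by a double bond. The third is saturated. Its carbon next to C1 carries a methyl group, and its carbon next to C4 carries a trimethylsilyl group. Two bonds break: C4-N2 and N5-C1. N2 and N5 leave as dinitrogen, and N2-N5 rises to a triple bond. C4-C3 rises to a double bond. C1-N9 rises to a double bond. N9-C3 drops to a single bond. The product is a ring of six atoms.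

Back to the forecaster. It reasoned that the dinitrogen and the conjugation of the new ring would both drive the step. The forecaster reasoned that a framework with an unsaturated bridge should lose nitrogen readily. It thought the methyl and trimethylsilyl groups should nudge the barrier down a little. The forecaster judged the barrier from these points and named a figure.

The two breaking bonds were next. The forecaster reasoned that they would be unequal. It thought C1 would develop imine character with N9, while C4 should develop a double bond with C3. It expected C4-N2 to be a little longer than N5-C1 at the transition state.

Then came the look of the transition state. The forecaster reasoned that a step releasing so much energy should have a transition state close to the reactant. It expected only partial stretching of the breaking bonds, and it expected the nitrogen-nitrogen bond to stay short of a triple bond. The forecaster concluded that the transition state would be early.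

Now the calculation. I take one bond at a time. I begin with C4-N2. The optimised structure has a C4-N2 distance of 1.50 Å at the reactant end of the path. Next comes a C4-N2 distance of 1.88 Å at the transition state. The forecast of 2.12 Å for C4-N2 is 0.24 Å longer than the calculated value.

I turn to the other breaking bond. The computed path holds an N5-C1 distance of 1.50 Å at the reactant end of the path, then an N5-C1 distance of 1.80 Å at the transition state. The forecast of 2.04 Å for N5-C1 is 0.24 Å longer than the calculated value.

Bond orders are Wiberg bond orders in the IAO basis and charges are IAO charges, at B3LYP-D3(BJ)/def2-SVP. How far have the bonds come? At the saddle of the path I read C4-N2 with a bond order of 0.54 at the transition state and N5-C1 with a bond order of 0.58. C4-N2 has covered 43% of the way to its product bond order. N5-C1 has covered 39% of the way to its product bond order. On average the two breaking bonds stand at 41% of their change in bond order. The blind forecast that the transition state would be early does not hold: the transition state is central. C4-N2 and N5-C1 are about equally far along at the transition state. The path has a single stage.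

The bonds of the remaining ring deserve a look too. I read C4-C3 with a bond order of 1.27 at the transition state, C1-N9 with a bond order of 1.28 and N9-C3 with a bond order of 1.56. The nitrogen pair shows N2-N5 with a bond order of 2.35.

Charges come next, at the two ends of one breaking bond. The calculation places -0.08 e on C4 at the reactant end of the path, then -0.10 e on C4 at the transition state. At the nitrogen end it has -0.11 e on N2 at the reactant end of the path, then -0.07 e on N2 at the transition state.

Now the energy. What follows is electronic energy with zero-point energy at ωB97M-V/def2-TZVP on geometries from B3LYP-D3(BJ)/def2-SVP in the gas phase wherever nothing else is named, with each barrier counted from the reactant at its lowest located minimum. The step carries a -37.8 kcal/mol reaction energy in electronic energy with zero-point energy between the separate, relaxed molecules of the two sides at ωB97M-V/def2-TZVP//B3LYP-D3(BJ)/def2-SVP in the gas phase.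

How high is the climb? I begin with a barrier in electronic energy with zero-point energy above the reactant at its lowest located minimum at B3LYP-D3(BJ)/def2-SVP in the gas phase that comes to 7.3 kcal/mol. Two continuum media are worth a glance. Going from the gas phase to the SMD (solvation model based on density) continuum model of acetonitrile at B3LYP-D3(BJ)/def2-SVP, in electronic energy, raises the barrier, counted from the reactant at its lowest located minimum, by 2.3 kcal/mol. Going from the gas phase to the SMD (solvation model based on density) continuum model of toluene at B3LYP-D3(BJ)/def2-SVP, in electronic energy, raises the barrier, counted from the reactant at its lowest located minimum, by 1.1 kcal/mol.

I return to the barrier itself. One further functional gives a barrier in electronic energy with zero-point energy above the reactant at its lowest located minimum at M06-2X/def2-TZVP//B3LYP-D3(BJ)/def2-SVP in the gas phase that comes to 9.3 kcal/mol. Another gives a barrier in electronic energy with zero-point energy above the reactant at its lowest located minimum at ωB97X-D/def2-SVP//B3LYP-D3(BJ)/def2-SVP in the gas phase that comes to 12.6 kcal/mol. I commit to a barrier in electronic energy with zero-point energy above the reactant at its lowest located minimum at ωB97M-V/def2-TZVP//B3LYP-D3(BJ)/def2-SVP in the gas phase that comes to 10.8 kcal/mol. The blind forecast of 24.0 kcal/mol for the barrier in electronic energy with zero-point energy above the reactant at its lowest located minimum at ωB97M-V/def2-TZVP//B3LYP-D3(BJ)/def2-SVP in the gas phase lies 13.2 kcal/mol over the calculated value.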